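Which bonds have to be made and broken in `C[N-:1][N+:9]#[C:5]C(F)(F)F.N#C[C:7](C#N)=[CH2:6]>>C[N:1]1[N:9]=[C:5](C(F)(F)F)[CH2:6][C:7]1(C#N)C#N`? Two bonds form, C5-C6 and N1-C7, and C6-C7 drops to a single bond. Nothing is cut outright: every atom of the two partners ends up in the one product, `CN1N=C(C(F)(F)F)CC1(C#N)C#N`.

Take the left-hand partner, `C[N-:1][N+:9]#[C:5]C(F)(F)F`. What is attached to what? A methyl group stands on N1, and N1 carries the formal negative charge. N1 is joined to N9, which carries the formal positive charge. N9 is tied to C5 by a triple bond, and C5 bears the trifluoromethyl group. So you have a chain of three atoms, N1, N9 and C5, with N1 and C5 as its ends.

Now the other partner, `[CH2:6]=[C:7](C#N)C#N`. Its double bond runs from C6, a methylene end, to C7, and C7 bears both cyano groups. That gives you two more atoms to work with.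

How do the two partners meet? The ends of the chain join the ends of the double bond: C5 bonds to C6, and N1 bonds to C7. Three atoms and two atoms make a ring of five, so walk around it in the product: N1, N9, C5, C6, C7 and back to N1.

What has become of the formal charges? In the product neither nitrogen carries one. N1 now has three single bonds, to the methyl group, to N9 and to C7. The triple bond between N9 and C5 has become a double bond. C6 is a ring methylene between C5 and C7, and the two cyano groups stay on C7, right beside N1.

How high is the barrier for this step?

No structure was relaxed in a solvent: each number there rests on single points at the gas-phase geometries and is set against the gas phase; energies are electronic, at B3LYP-D3(BJ)/def2-SVP, the barrier counted from the complex of the two partners; 0.5 kcal/mol or less counts as about the same. For this step the calculation finds a barrier of 1.4 kcal/mol in the gas phase. For acetonitrile, the conductor-like model lowers the barrier by 1.4 kcal/mol; SMD lowers it by 1.4 kcal/mol. For toluene, the conductor-like model lowers the barrier by 0.7 kcal/mol; SMD lowers it by 0.4 kcal/mol: the second counts as about the same as in the gas phase. Of the two solvents in the conductor-like model, acetonitrile gives the lower barrier, by 0.7 kcal/mol. The charges are IAO charges. The labelled atoms are N1 and N9, the two nitrogens of the chain, C5, the carbon bearing the trifluoromethyl group, and C6 and C7, the two carbons of the double bond; C5-C6 and N1-C7 form at them, and C6-C7 drops to a single bond. The labelled atoms bear about as much charge, whatever its sign, at the transition state as at the reactant end of the path. Take 100 steps computed alike whose labelled atoms bear about as much charge, signs aside, at the transition state: acetonitrile in the conductor-like model lowers the barrier in 48 of them, leaves it about the same in 35 and raises it in 17; this step is among the 48 with the lower barrier; in SMD acetonitrile lowers this step's barrier.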